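`N#CC[C:4](CC#N)=[O+:2][O-:5].C[OH:8]`

Which bonds have to be made and broken, among C4-O8, O5-H8 and O8-H8, can be read from the reaction as drawn: `N#CC[C:4](CC#N)=[O+:2][O-:5].C[OH:8]>>C[O:8][C:4](CC#N)(CC#N)[O:2][OH:5]`. As drawn, from left to right, this step is an addition of the O-H bond of a single water or alcohol molecule across a carbonyl oxide, computed in the gas phase. The left side holds two molecules. One is the carbonyl oxide: C4 is joined by a double bond to O2, O2 carries a formal positive charge and a single bond to O5, and O5 is a terminal oxygen with a formal negative charge. Beyond O2, C4 bears two cyanomethyl groups, each a methylene carbon carrying a cyano group. The other molecule is methanol, in which O8 bears a methyl group and H8. The right side holds one molecule, with no formal charges. C4-O8 forms, joining the methanol oxygen to the carbon of the carbonyl oxide. O8-H8 is lost, H8 passes from O8 to O5, and O5-H8 forms. C4-O2 drops to a single bond. In the product, C4 has four single bonds: to O8, to O2 and to the two methylene carbons. O8 links C4 to the methyl group, and the chain from C4 through O2 and O5 ends at H8. By reaction energy is meant the difference between the separate, relaxed molecules of the two sides; one set of geometries, optimised at B3LYP-D3(BJ)/def2-SVP, serves both levels; the energies are electronic, in the gas phase. For this step the calculation gives a reaction energy of -52.3 kcal/mol at B3LYP-D3(BJ)/def2-SVP and of -45.3 kcal/mol at B3LYP-D3(BJ)/def2-TZVP; the shift is +7.0 kcal/mol. Over 95 counted steps of this class, the median shift is +8.8 kcal/mol and eight of ten fall between +6.6 kcal/mol and +10.3 kcal/mol; this step is among those counted and lies inside that span. As to a further step of the class, add 8.8 kcal/mol to its reaction energy at B3LYP-D3(BJ)/def2-SVP to estimate the one at B3LYP-D3(BJ)/def2-TZVP; the margin is 2.2 kcal/mol, that span's farthest reach from its median; the margin tells how well the one level can stand in for the other in this class, not how accurate either is. This step by the rule: -52.3 kcal/mol plus 8.8 kcal/mol comes to -43.5 kcal/mol; at B3LYP-D3(BJ)/def2-TZVP the calculation gives -45.3 kcal/mol, 1.8 kcal/mol away, inside the margin. This step's reaction energy is better taken from ωB97M-V/def2-TZVP, which on the same geometries gives -53.6 kcal/mol.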